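What does this step do to its atoms, and how far does its computed barrier shift?

Start with what sits on the reacting atoms in the drawing: `COc1ccc([C:9]([N-:2][N+:8]#[C:3]C)=[O:6])cc1>>COc1ccc(-[c:9]2[n:2][n:8][c:3](C)[o:6]2)cc1`. As drawn, from left to right, this step is a ring closure of an N-acyl nitrile imine to a 1,3,4-oxadiazole. Take the reactant atom by atom. C9 is a carbonyl carbon: it carries a phenyl ring with a methoxy group para to C9, a double bond to O6 and a single bond to N2. N2 bears the formal negative charge and is joined to N8, which bears the formal positive charge. N8 has a triple bond to C3, and C3 carries a methyl group. Now turn to the product, a neutral molecule with a five-membered ring. The new bond is C3-O6, from the carbonyl oxygen to the carbon that bears the methyl group. Written with localised bonds, C9-O6 drops to a single bond, N2-C9 rises to a double bond, and C3-N8, triple in the reactant, is a double bond in the product.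

The barriers told here are electronic energies, all at B3LYP-D3(BJ)/def2-SVP; barriers are heights above the reactant at its lowest located minimum; a solvent model enters by single points alone, on the geometries optimised in the gas phase. The barrier of this step is 6.9 kcal/mol in the gas phase, 8.5 kcal/mol in a conductor-like polarizable continuum model of acetonitrile, and the shift is +1.6 kcal/mol. Taking the 134 counted steps of the class together, the shifts centre on a median of +1.5 kcal/mol, with eight of ten inside +0.6 kcal/mol to +1.9 kcal/mol; this step belongs to those counted and lies within that span. Should a further step of the class come up, add 1.5 kcal/mol to the value in the gas phase, and the result estimates that step's barrier in the conductor-like model of acetonitrile; the margin that goes with the estimate is 0.9 kcal/mol, the span's greatest distance from the median; what the margin covers is the shift's spread among the counted steps, not a model's error; at 0.9 kcal/mol the margin is over half of the median's 1.5 kcal/mol: the rule says which way the barrier shifts rather than how far. Carried out on this step, the rule gives 6.9 kcal/mol plus 1.5 kcal/mol, that is 8.4 kcal/mol; in the conductor-like model of acetonitrile the calculation finds 8.5 kcal/mol, so that 0.1 kcal/mol lies between the two, inside the margin; had nothing been added, 1.6 kcal/mol would lie between the two.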